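`C[c:2]1[n:9][n:6][n:4](-c2ccc(-c3ccccn3)cc2)[n:5]1`

Which of C2-N9, N4-N6, C2-N5 and N6-N9 have to be made, and which broken, in `C[c:2]1[n:9][n:6][n:4](-c2ccc(-c3ccccn3)cc2)[n:5]1>>C[C:2]#[N+:5][N-:4]c1ccc(-c2ccccn2)cc1.[N:9]#[N:6]`?

The step drawn here, read from left to right, is a loss of dinitrogen from a 2,5-disubstituted tetrazole to a nitrile imine.

What does the reactant hold? It is a single molecule built around a five-membered ring of one carbon atom and four nitrogen atoms. The ring runs C2, N9, N6, N4, N5 and back to C2. C2 carries a methyl group. N4 carries a benzene ring, and at the para position of that benzene ring sits a pyridine ring, joined through the carbon next to its own nitrogen. N9, N6 and N5 carry no substituent. Every ring atom sits at one of the four bonds named above.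

Which bonds are broken? Two: C2-N9 breaks and N4-N6 breaks. On one side of the ring, these two bonds have N6-N9 between them. On the other side, N5 links C2 to N4. Once both bonds are broken the ring is open, and the single molecule has become two fragments. No hydrogen atom takes part in any of these changes.

What is made? No pair of atoms is newly joined, because C2-N5 and N6-N9 are both ring bonds already in the reactant. What is new is their order as drawn. N6 and N9 are now dinitrogen, joined by a triple bond and bearing nothing else. In the other product C2-N5 is a triple bond, with C2 bearing the methyl group and a formal positive charge on N5. N5 is joined to N4, which bears the benzene ring with its pyridine ring and a formal negative charge.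

Counted from the reactant at its lowest located minimum; in this class one molecule passes through the saddle point; all at B3LYP-D3(BJ)/def2-SVP in the gas phase, the geometries and harmonic frequencies too. Added here is the change in zero-point energy, the energy that a molecule's vibrations keep even at absolute zero. 38.8 kcal/mol in electronic energy, 35.2 kcal/mol with zero-point energy: a correction of -3.6 kcal/mol. 197 reactions counted for the class: a median correction of -3.7 kcal/mol, four in five between -3.9 kcal/mol and -3.6 kcal/mol. What to try on a further reaction of the class: take off 3.7 kcal/mol, allow a margin of 0.2 kcal/mol; at least four cases in five stayed inside that. For this reaction the median correction gives 35.1 kcal/mol, the computed barrier 35.2 kcal/mol: a gap of 0.1 kcal/mol, inside the margin.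

How often such an estimate holds was counted on some computed cases of the class; for further cases it may hold less often.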